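Let us start with the bonds on the board: in `C[C:3](=[CH2:9])[CH-:5][N+:7]#[C:2]c1cccnc1>>C[C:3]1=[CH:5][N:7]=[C:2](c2cccnc2)[CH2:9]1` the one bond to make is C2-C9, and the drawing marks none to break. As drawn, from left to right, this step is a 1,5-electrocyclisation of a C-vinyl nitrile ylide. Look at the left side. C5 carries the formal negative charge and N7 the formal positive charge. N7 links C5 to C2, through a single bond on one hand and a triple bond on the other, and C2 also carries the pyridine ring. C5 is also bonded to C3, which bears the methyl group and is double-bonded to the methylene end C9. C5 has one hydrogen and C9 has two, on both sides of the arrow.

Now the right side. The product is neutral and holds a five-membered ring with one nitrogen atom in it. Reading the two drawings against each other, C3-C9 drops to a single bond, C5-C3 rises to a double bond, and C2-N7 is drawn as a triple bond on the left and as a double bond on the right. The two atoms that have to meet are C2 and C9, the ends of the chain. Three things stay open for us: how high the barrier is, where the transition state lies on the path, and how far C2-C9 has come there.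

Before we walk the path we fix our terms. Unless something else is named, an energy here is an electronic energy at B3LYP-D3(BJ)/def2-SVP in the gas phase and a barrier is counted from the minimum at the reactant end of the path. By bond order is meant the Wiberg bond order in the IAO basis, by charge the IAO charge. The path has a single stage.

Take C2-C9 as the bond to look at on the path. Once 24% of the stretch of the path in which the bonds change lies behind, the electronic energy at B3LYP-D3(BJ)/def2-SVP in the gas phase has come to 10.9 kcal/mol above the minimum at the reactant end of the path; C2-C9 measures 2.53 Å (bond order 0.25).

How high is the barrier? The calculation gives an 11.1 kcal/mol barrier at B3LYP-D3(BJ)/def2-SVP in the gas phase, in electronic energy, above the minimum at the reactant end of the path. Beside it we set a 9.5 kcal/mol barrier at ωB97M-V/def2-TZVP//B3LYP-D3(BJ)/def2-SVP in the gas phase, in electronic energy, above the minimum at the reactant end of the path.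

Where does the transition state lie? 31% of the stretch of the path in which the bonds change lies before the transition state.

How far has C2-C9 come at the transition state? At the transition state the forming bond stands at 24% of its change in bond order; under 40% counts as early and over 60% as late, so it is early; the per cent of the stretch measures something else, the place on the way.

And where along the stretch does C2-C9 reach the midpoint of its change? C2-C9 has made half of its change by 50% of the stretch of the path in which the bonds change.

We return to C2-C9. Once 75% of the stretch of the path in which the bonds change lies behind, the electronic energy at B3LYP-D3(BJ)/def2-SVP in the gas phase has come to 8.6 kcal/mol below the minimum at the reactant end of the path; C2-C9 measures 1.93 Å (bond order 0.81). The point at 75% of that stretch is not the path's end: its energy stands 35.3 kcal/mol above the minimum at the product end of the path. The step carries a reaction energy of -43.9 kcal/mol at B3LYP-D3(BJ)/def2-SVP in the gas phase, in electronic energy, between the minima at the two ends of the path. On the same geometries the more reliable ωB97M-V/def2-TZVP gives this step a reaction energy of -50.9 kcal/mol.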